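At the board we begin with the bonds that change: `COc1cc2c(cc1C)[C@H](C(C)C)C[C:6](=[O:2])[C@]2(C)O.[RuH2:5]<-1<-2(<-[P](C)(C)CC[NH:4]1CC[P]2(C)C)<-[C-]#[O+]>>COc1cc2c(cc1C)[C@H](C(C)C)C[C@@H:6]([O-:2])[C@]2(C)O.[RuH+:5]<-1<-2(<-[P](C)(CC[NH:4]1CC[P]2(C)C)C)<-[C-]#[O+]`. By the drawing, C6-H5 forms while Ru5-H5 breaks. The change drawn is a hydride transfer from ruthenium to a carbonyl carbon, which gives an ion pair. We keep both partners in view from here on. Both geometries and energies were obtained with a neural network potential named OrbMol v2. At the start the two drawn molecules form one complex. The ligands of Ru5 at the start include carbon monoxide and an amine pincer with two dimethylphosphino arms. We add to that list a second hydride on Ru5, and we mark H4 on N4, the pincer nitrogen. On the other partner, C6 is the carbonyl carbon of a ring ketone and O2 is its oxygen. The ring carbon beside C6 carries a methyl group and a hydroxyl group, and an isopropyl group sits further along the same ring.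

The forecaster was given the structures, the type of step, the method and a remark on the start, and no number. The forecaster saw two hydrides on the metal and judged that each weakened the other's bond, which left H5 strongly hydridic. It reasoned that the compact, electron-rich dimethylphosphino arms and the amine added to this push, while carbon monoxide withdrew only modestly, and it expected an easy transfer with an early-to-middle saddle point. It also expected N4-H4 and the neighbouring tertiary hydroxyl group each to donate a hydrogen bond to O2 as negative charge built there, and it judged that these contacts lowered the barrier substantially. Against this, the forecaster reasoned that the fully substituted carbon beside C6 somewhat hindered the approach of the metal fragment, while the isopropyl group lay too far off to add more than mild strain, and it settled on a moderate barrier. It judged that separating charge in the gas phase was costly, but that the attraction between the cationic metal centre, with its open site, and the alkoxide offset most of that cost, which left the end modestly uphill. It pictured a slightly early transfer, with the metal-hydride bond stretched and the new bond to carbon still long.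

Now we open the calculation and follow H5 across. C6-H5 is 1.59 Å in the transition state. The guess for C6-H5 at the saddle point, 1.55 Å, lay 0.04 Å too short. Ru5-H5 is 1.76 Å in the transition structure. For Ru5-H5 at the transition state the guess stood at 1.88 Å, 0.12 Å too long. We write the angle beside these two distances. At the transition state the angle Ru5-H5-C6 comes to 149°. Then we turn to the pincer and the carbonyl oxygen. N4-H4 reads 1.02 Å in the transition state, and at the transition state O2···H4 reads 2.57 Å. The angle N4-H4-O2 is 133° at the transition state. O2-C6 stands at 1.24 Å at the transition state. At the transition state Ru5-N4 measures 2.19 Å.

We move to the energy column of the board. OrbMol v2 was fitted to ωB97M-V/def2-TZVPD, and a small network trained at that level on like steps corrected its electronic energies. We draw the profile from the left. Counting starts at the starting form, with gas-phase electronic energy. The first entry is a barrier that comes to 7.2 kcal/mol. Only one starting conformer and arrangement of the partners was followed. The forecast of 11.0 kcal/mol for the barrier ended up 3.8 kcal/mol too high. The end lies 5.4 kcal/mol above the start. For end minus start the guess came to 5.0 kcal/mol, 0.4 kcal/mol too low. From the end, the profile gives a return barrier of 1.8 kcal/mol. In one direction, forward or back, the barrier is near the method's error. Zero-point energy is missing from the electronic energies, and a hydrogen moves in this step.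

We finish at the right-hand edge of the profile. The step ends at an ion pair, in which O2 is held by H4 on N4. The drawing omits it, but at the end H5 is still held by Ru5 as well. Bond lengths at the start and the end are left out, as too few were checked. Only this one step of the cycle was calculated.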